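`COc1ccc([C:3]2=[CH:7][CH2:1][O:6][S@:4](=O)[CH2:2]2)cc1`

The bonds of this step change inside one ring, the six atoms C3, C7, C1, O6, S4 and C2 of the reactant, and the reaction runs as drawn: `COc1ccc([C:3]2=[CH:7][CH2:1][O:6][S@:4](=O)[CH2:2]2)cc1>>COc1ccc([C:3]([CH:7]=[CH2:1])=[CH2:2])cc1.O=[S:4]=[O:6]`. The methoxyphenyl group stands on C3, and S4 carries one oxygen outside the ring. The step drawn here, read from left to right, is a retro-hetero-Diels-Alder loss of sulfur dioxide from a sultine to a diene. C2-S4 and C1-O6 break. C7-C1 rises to a double bond, C2-C3 rises to a double bond, and C3-C7 drops to a single bond, while O6-S4 rises to a double bond in the sulfur dioxide that leaves. The saddle point has the reacting atoms in a ring of six atoms, and its shape is endo. That saddle point and the minima on both sides were optimised at B3LYP-D3(BJ)/def2-SVP, and each other level in this account is a single point on those geometries. How high is the barrier at each level? How far does the number differ from one level to the next? And what reaction energy belongs to each level?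

Throughout, energies are given in electronic energy at B3LYP-D3(BJ)/def2-SVP in the gas phase, unless something else is named, and a barrier is counted from the reactant at its lowest located minimum. First come the shifts from the geometry's own level, then the barriers themselves. To open the series, in electronic energy in the gas phase, the change from B3LYP-D3(BJ)/def2-SVP to B3LYP/6-31G(d)//B3LYP-D3(BJ)/def2-SVP moves the barrier, counted from the reactant at its lowest located minimum, by 0.3 kcal/mol, which counts as about the same. Next, in electronic energy in the gas phase, the change from B3LYP-D3(BJ)/def2-SVP to B3LYP-D3(BJ)/def2-TZVP//B3LYP-D3(BJ)/def2-SVP lowers the barrier, counted from the reactant at its lowest located minimum, by 5.1 kcal/mol. The series goes on with a third shift: in electronic energy in the gas phase, the change from B3LYP-D3(BJ)/def2-SVP to M06-2X/6-31G(d)//B3LYP-D3(BJ)/def2-SVP raises the barrier, counted from the reactant at its lowest located minimum, by 8.9 kcal/mol. Then, in electronic energy in the gas phase, the change from B3LYP-D3(BJ)/def2-SVP to PBE0-D3(BJ)/def2-TZVP//B3LYP-D3(BJ)/def2-SVP moves the barrier, counted from the reactant at its lowest located minimum, by 1.0 kcal/mol, which counts as about the same. And to complete the series, in electronic energy in the gas phase, the change from B3LYP-D3(BJ)/def2-SVP to ωB97X-D/def2-SVP//B3LYP-D3(BJ)/def2-SVP raises the barrier, counted from the reactant at its lowest located minimum, by 8.0 kcal/mol.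

The barriers themselves now stand in the same sequence, opened by the geometry's own level. For this one saddle point, the barrier in electronic energy above the reactant at its lowest located minimum in the gas phase, always with the saddle point and the minima on both sides as optimised at B3LYP-D3(BJ)/def2-SVP, comes to 18.4 kcal/mol at B3LYP-D3(BJ)/def2-SVP, 18.7 kcal/mol at B3LYP/6-31G(d), 13.4 kcal/mol at B3LYP-D3(BJ)/def2-TZVP, 27.3 kcal/mol at M06-2X/6-31G(d), 19.4 kcal/mol at PBE0-D3(BJ)/def2-TZVP and 26.4 kcal/mol at ωB97X-D/def2-SVP.

The last question concerns the two sides of the drawn reaction, the reactant on one and the diene with sulfur dioxide on the other. The series starts from a 16.7 kcal/mol reaction energy in electronic energy between the separate, relaxed molecules of the two sides at B3LYP-D3(BJ)/def2-SVP in the gas phase. Beside it stand a 9.4 kcal/mol reaction energy in electronic energy between the separate, relaxed molecules of the two sides at B3LYP/6-31G(d)//B3LYP-D3(BJ)/def2-SVP in the gas phase and a 6.4 kcal/mol reaction energy in electronic energy between the separate, relaxed molecules of the two sides at B3LYP-D3(BJ)/def2-TZVP//B3LYP-D3(BJ)/def2-SVP in the gas phase. Next come a 21.2 kcal/mol reaction energy in electronic energy between the separate, relaxed molecules of the two sides at M06-2X/6-31G(d)//B3LYP-D3(BJ)/def2-SVP in the gas phase and a 15.3 kcal/mol reaction energy in electronic energy between the separate, relaxed molecules of the two sides at PBE0-D3(BJ)/def2-TZVP//B3LYP-D3(BJ)/def2-SVP in the gas phase. The series closes with an 18.2 kcal/mol reaction energy in electronic energy between the separate, relaxed molecules of the two sides at ωB97X-D/def2-SVP//B3LYP-D3(BJ)/def2-SVP in the gas phase.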